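The furan `CO[c:2]1[cH:3][cH:1]o[cH:8]1` carries a methoxy group on C2, one of its two ring carbons away from the ring oxygen. C1 and C8 are the two carbons next to that oxygen; C8 is the neighbour of the methoxy-bearing C2, and C1 is the neighbour of the plain C3. The aldehyde `[O:7]=[CH:4]C1CC1` has a cyclopropyl ring directly on its carbonyl carbon C4, with O7 as the carbonyl oxygen.

Written out with labels, the step is `CO[c:2]1[cH:3][cH:1]o[cH:8]1.C1CC1[CH:4]=[O:7]>>CO[C:2]1=[CH:3][C@H:1]2O[C@@H:8]1[O:7][C@H:4]2C1CC1`. Two new bonds appear: C1-C4 forms and C8-O7 forms. Within the furan, C1-C3 drops to a single bond, C2-C8 drops to a single bond, and C3-C2 rises to a double bond, so the methoxy group ends up on a double bond of the product. In the aldehyde, C4-O7 drops to a single bond. The product `CO[C:2]1=[CH:3][C@H:1]2O[C@@H:8]1[O:7][C@H:4]2C1CC1` is a bicycle in which the old furan oxygen bridges C1 and C8. At the saddle point the reacting atoms form a ring of six atoms, and the approach is endo.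

The saddle point and the minima on both sides were optimised at B3LYP-D3(BJ)/def2-SVP, and each other level is a single point on those structures. How high is the barrier at each level? What does the step give back or cost between the two sides? And by how much does each other level differ from the one that found the structures?

A word on bookkeeping comes before any energy: barriers are counted from the separated molecules; unless something else is named they are given in electronic energy, in the gas phase, at B3LYP-D3(BJ)/def2-SVP.

As for the barrier, keeping the structures of the saddle point and of the minima on both sides as B3LYP-D3(BJ)/def2-SVP gave them, the barrier in electronic energy above the separated molecules in the gas phase is 26.7 kcal/mol at B3LYP-D3(BJ)/def2-SVP, 33.3 kcal/mol at B3LYP/def2-SVP, 28.3 kcal/mol at M06-2X/6-311+G(d,p) and 29.9 kcal/mol at ωB97X-D/def2-TZVP.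

Next the energy balance between the two sides. With the geometry's own level the calculation gives a reaction energy in electronic energy between the separate, relaxed molecules of the two sides at B3LYP-D3(BJ)/def2-SVP in the gas phase that comes to 3.7 kcal/mol. Leaving the same structures as they are, the next level has a reaction energy in electronic energy between the separate, relaxed molecules of the two sides at B3LYP/def2-SVP//B3LYP-D3(BJ)/def2-SVP in the gas phase that comes to 11.2 kcal/mol. The third level yields a reaction energy in electronic energy between the separate, relaxed molecules of the two sides at M06-2X/6-311+G(d,p)//B3LYP-D3(BJ)/def2-SVP in the gas phase that comes to -0.3 kcal/mol. The fourth comes out with a reaction energy in electronic energy between the separate, relaxed molecules of the two sides at ωB97X-D/def2-TZVP//B3LYP-D3(BJ)/def2-SVP in the gas phase that comes to 2.7 kcal/mol.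

Now the shifts of the barrier, in the same order of levels. In electronic energy in the gas phase, the change from B3LYP-D3(BJ)/def2-SVP to B3LYP/def2-SVP//B3LYP-D3(BJ)/def2-SVP raises the barrier, counted from the separated molecules, by 6.5 kcal/mol. In electronic energy in the gas phase, the change from B3LYP-D3(BJ)/def2-SVP to M06-2X/6-311+G(d,p)//B3LYP-D3(BJ)/def2-SVP raises the barrier, counted from the separated molecules, by 1.6 kcal/mol. In electronic energy in the gas phase, the change from B3LYP-D3(BJ)/def2-SVP to ωB97X-D/def2-TZVP//B3LYP-D3(BJ)/def2-SVP raises the barrier, counted from the separated molecules, by 3.2 kcal/mol.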